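Bonds to make and break in `F/[CH:7]=[CH:4]/[CH+][C:6](c1ccccc1)=[CH2:2]>>F[C@@H:7]1[CH2:2][C+:6](c2ccccc2)C=[CH:4]1`: the one to make is C2-C7, the list of breaks is empty, and C2-C6 and C4-C7 stay on as bonds of lowered order. As drawn, from left to right, this step is a 4 pi electrocyclic ring closure of a pentadienyl cation.

Now the reactant, for my own later reference. It is an open chain of five carbons, read from one end: C7, C4, an unlabelled carbon, C6, C2. C7 bears the fluorine and one hydrogen, and a double bond joins it to C4, which bears one hydrogen. The unlabelled carbon stands between C4 and C6, bears one hydrogen and carries the formal positive charge as drawn. C6 bears the phenyl group, and a double bond joins it to C2. C2 is a methylene end with its two hydrogens and nothing else on it.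

So the two reacting chain ends are unlike: fluorine and hydrogen on C7, two hydrogens on C2. The phenyl group stands on C6, an inner atom of the chain, next to the methylene end.

The product has a five-membered carbon ring, and C2-C7 is the new bond that closes it. C2-C6 drops to a single bond, and so does C4-C7. C7 is now a stereocentre, bearing fluorine and hydrogen between C2 and C4. C2 is a ring methylene. C6 now bears the formal positive charge beside its phenyl group, and the ring's double bond joins C4 to the unlabelled carbon.

Barriers from the reactant at its lowest located minimum, in electronic energy, in the gas phase, on geometries optimised at B3LYP-D3(BJ)/def2-SVP. This step's barrier is 8.2 kcal/mol at B3LYP/def2-SVP and 7.3 kcal/mol at B3LYP-D3(BJ)/def2-SVP: it moves by -0.9 kcal/mol. Among the 188 steps of its class computed alike the median move is -1.3 kcal/mol; between -2.4 kcal/mol and -0.2 kcal/mol lie eight of ten: this step lies inside that span. For a next step of this class computed alike: add the class's median to the barrier at B3LYP/def2-SVP and allow for 1.1 kcal/mol: in eight of ten or more of these steps the sum lay that near the barrier at B3LYP-D3(BJ)/def2-SVP. For this step the sum is 6.9 kcal/mol and the barrier at B3LYP-D3(BJ)/def2-SVP 7.3 kcal/mol: 0.4 kcal/mol apart, within the allowance; taken as it is, the barrier at B3LYP/def2-SVP misses that at B3LYP-D3(BJ)/def2-SVP by 0.9 kcal/mol; this step is one of the 188 steps counted.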